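Start with what is drawn: `CCc1cccc([C:7]#[N+:3][S-:5])c1.[CH2:8]=[CH2:4]>>CCc1cccc([C:7]2=[N:3][S:5][CH2:4][CH2:8]2)c1`. Read the left side atom by atom. C7 carries a benzene ring, and that ring bears an ethyl group at the meta position. C7 is triply bonded to N3, which has a positive formal charge, and N3 is bonded to S5, which has a negative formal charge. The other molecule is plain ethylene: C8 and C4 bear hydrogens alone. Now the right side. The product holds a five-membered ring. The bond C7-C8 forms, the bond S5-C4 forms, C7-N3 drops to a double bond and C8-C4 drops to a single bond. The step drawn here, read from left to right, is a 1,3-dipolar cycloaddition of a nitrile sulfide to an alkene.

Between the two sides lies one saddle point. How high does it stand, and counted from where? You can quote several numbers for it. Fix the convention first: the level is ωB97M-V/def2-TZVP//B3LYP-D3(BJ)/def2-SVP in the gas phase and the energies are given in electronic energy, unless something else is named; a barrier is counted from the separated molecules. Your first number is a barrier in electronic energy above the separated molecules at ωB97M-V/def2-TZVP//B3LYP-D3(BJ)/def2-SVP in the gas phase that comes to 8.3 kcal/mol.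

Where else can you start counting? Here you meet a barrier in electronic energy above the complex of the two partners at ωB97M-V/def2-TZVP//B3LYP-D3(BJ)/def2-SVP in the gas phase that comes to 11.8 kcal/mol. How far apart do the two zeros lie? Counted from the complex of the two partners the barrier in electronic energy at B3LYP-D3(BJ)/def2-SVP in the gas phase is 4.7 kcal/mol higher than counted from the separated molecules. Keep basis-set superposition in mind: with a double-zeta basis, partners that sit close use each other's basis functions, so the complex and the saddle point both come out a few kcal/mol too low relative to the separated molecules. Keep that caution with those two zeros.

Next question: what happens when you hold the structures still and change the method? Keeping the structures of the saddle point and of the minima on both sides as B3LYP-D3(BJ)/def2-SVP gave them, the barrier in electronic energy above the separated molecules in the gas phase is 4.0 kcal/mol at B3LYP-D3(BJ)/def2-SVP, 3.2 kcal/mol at PBE0-D3(BJ)/def2-SVP, 9.5 kcal/mol at ωB97X-D/def2-TZVP and 8.3 kcal/mol at ωB97M-V/def2-TZVP. Now compare against the method that produced the geometries. For the first alternative, going from B3LYP-D3(BJ)/def2-SVP to PBE0-D3(BJ)/def2-SVP//B3LYP-D3(BJ)/def2-SVP, in electronic energy in the gas phase, moves the barrier, counted from the separated molecules, by 0.8 kcal/mol, which counts as about the same. For the second, going from B3LYP-D3(BJ)/def2-SVP to ωB97X-D/def2-TZVP//B3LYP-D3(BJ)/def2-SVP, in electronic energy in the gas phase, raises the barrier, counted from the separated molecules, by 5.5 kcal/mol.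

Last comes the surrounding medium, with two continuum models for each of two solvents. What do they do to the count? Take the first solvent: going from the gas phase to a conductor-like polarizable continuum model of acetonitrile at B3LYP-D3(BJ)/def2-SVP, in electronic energy, raises the barrier, counted from the separated molecules, by 2.4 kcal/mol. With the other model, going from the gas phase to the SMD (solvation model based on density) continuum model of acetonitrile at B3LYP-D3(BJ)/def2-SVP, in electronic energy, raises the barrier, counted from the separated molecules, by 2.1 kcal/mol. Now take the second solvent: going from the gas phase to a conductor-like polarizable continuum model of toluene at B3LYP-D3(BJ)/def2-SVP, in electronic energy, raises the barrier, counted from the separated molecules, by 1.2 kcal/mol. With its other model, going from the gas phase to the SMD (solvation model based on density) continuum model of toluene at B3LYP-D3(BJ)/def2-SVP, in electronic energy, raises the barrier, counted from the separated molecules, by 1.5 kcal/mol.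

And where does the step lead? The path ends with a reaction energy of -49.2 kcal/mol in electronic energy between the minima at the two ends of the path at ωB97M-V/def2-TZVP//B3LYP-D3(BJ)/def2-SVP in the gas phase. The calculation also has a reaction energy of -40.6 kcal/mol in electronic energy between the minima at the two ends of the path at B3LYP-D3(BJ)/def2-SVP in the gas phase.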